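What could the forecaster see, and what was hidden from it? It saw the drawn structures, the list of bonds that change, and the question asked. It saw no energy, no distance and no bond order. The reactant `[H]/N=[C:7]1\[C-:1](O)[C:8](C)(C)[N@H+:3]1O` is a ring of four atoms: C1, C7, N3 and C8. C1 carries a formal negative charge and a hydroxyl group. N3 carries a formal positive charge, one hydrogen and a hydroxyl group. C8 bears two methyl groups, and C7 carries the imine nitrogen outside the ring. In the product `[H]/N=[C:7](\[C:1](O)=[C:8](C)C)[NH:3]O` the ring is open. N3-C8 breaks, and C1-C8 rises to a double bond.

How did the reasoning run from there? The forecaster pictured the electron pair on C1 moving into the link to C8 as the ring bond to nitrogen lengthened. It reasoned that the pair of the breaking bond would stay on N3 and cancel its positive charge. The forecaster thought of the negative carbon as a push and of the positive nitrogen as a pull. The two methyl groups were expected to ease the departure by supporting a partly positive C8. The forecaster argued that opening a small ring, cancelling opposite charges and gaining a conjugated chain should release a great deal of energy. From that it inferred that the transition state should look like the reactant and come early. It expected that the bond would need only some stretching before the electrons commit, and that the climb would be small.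

What has to be known to test this? The geometry of the breaking bond comes up at once. The calculation gives N3-C8 at 1.55 Å at the reactant end of the path and N3-C8 at 1.96 Å at the transition state.

How far has the bonding itself changed at that point? A word on definitions is needed: the charges are IAO charges and the bond orders are of Wiberg's kind, in the IAO basis, at B3LYP-D3(BJ)/def2-SVP. At the saddle point the calculation gives a bond order of 0.47 for N3-C8 at the transition state and a bond order of 1.12 for C1-C8. The other two ring bonds show a bond order of 1.36 for C1-C7 and a bond order of 0.89 for N3-C7. As a measure of progress, N3-C8 stands at 45% of its change in bond order. On the course of the events, along the path the bonds change in one stage.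

Where does the charge go? On the nitrogen the calculation gives a charge of 0.08 e on N3 at the reactant end of the path and a charge of -0.06 e on N3 at the transition state. On the carbon with the two methyl groups it gives a charge of 0.14 e on C8 at the reactant end of the path and a charge of 0.20 e on C8 at the transition state.

Now the energies, and for them a convention must be fixed: what follows is electronic energy at ωB97M-V/def2-TZVP on geometries from B3LYP-D3(BJ)/def2-SVP in the gas phase wherever nothing else is named, with each barrier counted from the minimum at the reactant end of the path. What does the ring opening release? The calculation gives a reaction energy of -40.0 kcal/mol in electronic energy between the minima at the two ends of the path at ωB97M-V/def2-TZVP//B3LYP-D3(BJ)/def2-SVP in the gas phase. How high is the climb, and does it depend on the functional? According to the calculation, the same saddle point gives a barrier in electronic energy above the minimum at the reactant end of the path in the gas phase of 14.0 kcal/mol at B3LYP-D3(BJ)/def2-SVP, 18.4 kcal/mol at M06-2X/def2-TZVP and 17.4 kcal/mol at ωB97M-V/def2-TZVP.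

That leaves the verdicts, item by item. On the length of the breaking bond: the blind forecast of 1.95 Å for N3-C8 at the transition state came out 0.01 Å too short, which counts as a hit. On the position of the saddle point along the path: the blind forecast that the transition state would be early does not hold: this is a central transition state. On the height of the climb: the blind forecast of 8.0 kcal/mol for the barrier in electronic energy above the minimum at the reactant end of the path at ωB97M-V/def2-TZVP//B3LYP-D3(BJ)/def2-SVP in the gas phase came out 9.4 kcal/mol too low.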